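Of the two carbon-carbon bonds this step has to make, which one moves first?

The step as drawn is `CCS/[CH:7]=[CH:3]/[CH:4]=[CH2:1].CO/[CH:5]=[CH:8]/C#N>>CCS[C@H:7]1[CH:3]=[CH:4][CH2:1][C@H:5](OC)[C@H:8]1C#N`. As drawn, from left to right, this step is a Diels-Alder reaction. Partner A is `[CH2:1]=[CH:4]/[CH:3]=[CH:7]/SCC`, which bears C1, C3, C4 and C7, and partner B is `CO/[CH:5]=[CH:8]/C#N`, which bears C5 and C8.

What has to change on these structures? C1 is the methylene end of partner A, and C7, at the other end, carries the ethylsulfanyl group. On partner B, C5 bears the methoxy group and C8 bears the cyano group. C1-C5 and C7-C8 form, and a six-membered ring closes. C4-C3 rises to a double bond, while C1-C4, C3-C7 and C5-C8 each drop to a single bond. With a different group on each reacting carbon, do the two new bonds keep pace?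

The transition state is endo, and its reacting atoms form a ring of six atoms. How long are the new bonds at this point? The optimised structure has lengths of 1.99 Å for C1-C5 and 2.42 Å for C7-C8 at the transition state.

How far has each bond come? Here the charges are IAO charges and the bond orders are of Wiberg's kind, in the IAO basis, at B3LYP-D3(BJ)/def2-SVP. The bond order of C1-C5 at the transition state, 0.51, is larger than that of C7-C8, 0.28. C1-C5 stands at 52% of its change in bond order at the transition state, and C7-C8 stands at 29% of its change in bond order. In the drawn skeleton of the partners, the saddle point has a C5-C8 bond order of 1.29 and a C4-C3 bond order of 1.45.

Where does this point lie between reactants and product? The transition state is central, and the two forming bonds have made 40% of their change in bond order on average at the transition state. The calculation assigns it a synchronicity of 0.71 at the transition state.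

Does the path pause at an intermediate? Along the path the bonds change in one stage, and along the path C1-C5 changes before C7-C8. The saddle point has a single imaginary frequency of 594i cm-1, and of the stretching of the two forming bonds in the imaginary mode, C1-C5 makes up 79%.

Which partner gives electrons on the way there? Partner A has given up 0.14 e of charge at the transition state, and partner B has taken up 0.14 e of charge at the transition state.

How high is the climb? Unless something else is named, an energy here is a free energy (low modes after Grimme, 1 atm) at ωB97X-D/def2-SVP on geometries from B3LYP-D3(BJ)/def2-SVP in the gas phase and a barrier is counted from the separated molecules. In the calculation the climb comes out as a 37.8 kcal/mol barrier in free energy (low modes after Grimme, 1 atm) above the separated molecules at ωB97X-D/def2-SVP//B3LYP-D3(BJ)/def2-SVP in the gas phase.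

What does it cost to bend each partner into shape? The electronic distortion energy of partner B at B3LYP-D3(BJ)/def2-SVP in the gas phase, 17.2 kcal/mol, is smaller than that of partner A, 22.3 kcal/mol. Against this cost stands an electronic interaction energy of -21.8 kcal/mol between the two distorted partners at the transition state at B3LYP-D3(BJ)/def2-SVP in the gas phase. Counted in electronic energy, the transition state carries a 17.8 kcal/mol barrier in electronic energy above the separated molecules at B3LYP-D3(BJ)/def2-SVP in the gas phase.

Where does the step end? Computed, it closes with a reaction energy of -23.9 kcal/mol in free energy (low modes after Grimme, 1 atm) between the separate, relaxed molecules of the two sides at ωB97X-D/def2-SVP//B3LYP-D3(BJ)/def2-SVP in the gas phase.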